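The forecaster's first thought on seeing `N#Cc1ccc([C@@:7]2(C(F)(F)F)[CH2:8][C:5](=O)[O:6]2)cc1>>N#Cc1ccc([C:7](C(F)(F)F)=[CH2:8])cc1.O=[C:5]=[O:6]` went to the ring that has to open.

The step drawn here, read from left to right, is a loss of carbon dioxide from a beta-lactone ([2+2] cycloreversion to an alkene).

What does the drawing itself give? The lactone ring has four atoms. C7 carries the trifluoromethyl group and a benzene ring with a cyano group in the para position, and it is joined to O6 and to C8. C8 is a methylene carbon bonded to C5, and C5 is the carbonyl carbon, joined back to O6. To reach the products, C8-C5 and C7-O6 break, C8-C7 rises to a double bond and O6-C5 rises to a double bond. The alkene keeps the aryl group and the trifluoromethyl group, and carbon dioxide leaves.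

Which of the two breaking bonds should go ahead? The forecaster reasoned that cleaving C7-O6 would develop positive character at C7. The aryl ring should stabilise that character through conjugation, but the cyano and trifluoromethyl groups should oppose it. O6 should meanwhile pass negative character onto the departing carbonyl, where it should be stabilised. The forecaster concluded that C7-O6 should lead, stretched clearly beyond a normal single bond at the transition state. C8-C5 was expected to lag with a smaller elongation, because the methylene carbon C8 should tolerate charge of neither sign.

How high should the climb be? The forecaster reasoned that the cyano and trifluoromethyl groups would raise the barrier, because they should disfavour the charge-separated character that such a path would need. It expected the driving force of forming carbon dioxide to keep the climb within bounds, and it guessed one figure for the barrier.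

Where along the path should the transition state lie? The forecaster judged that one bond leading and the other lagging would still give a central transition state overall. It guessed a length for each of the two breaking bonds at that point.

What does the calculation make of all this? Energies are given in electronic energy with zero-point energy at ωB97M-V/def2-TZVP//B3LYP-D3(BJ)/def2-SVP in the gas phase, unless something else is named, and a barrier is counted from the reactant at its lowest located minimum. For the step as a whole, the calculation has a -12.0 kcal/mol reaction energy in electronic energy with zero-point energy between the separate, relaxed molecules of the two sides at ωB97M-V/def2-TZVP//B3LYP-D3(BJ)/def2-SVP in the gas phase. The path has a single stage, and its transition state has a single imaginary frequency of 811i cm-1.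

How high is the climb to that point? The computed answer is a barrier in electronic energy with zero-point energy above the reactant at its lowest located minimum at ωB97M-V/def2-TZVP//B3LYP-D3(BJ)/def2-SVP in the gas phase that comes to 45.1 kcal/mol. The blind forecast of 38.0 kcal/mol for the barrier in electronic energy with zero-point energy above the reactant at its lowest located minimum at ωB97M-V/def2-TZVP//B3LYP-D3(BJ)/def2-SVP in the gas phase lies 7.1 kcal/mol under the calculated value.

Next come the two ring bonds that break. Take the carbon-carbon bond: the optimised structures run from C8-C5 at 1.53 Å at the reactant end of the path to C8-C5 at 1.74 Å at the transition state. The forecast of 1.90 Å for C8-C5 is 0.16 Å longer than the calculated value.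

The carbon-oxygen bond of the ring goes from C7-O6 at 1.46 Å at the reactant end of the path to C7-O6 at 2.21 Å at the transition state. The forecast of 2.10 Å for C7-O6 is 0.11 Å shorter than the calculated value and counts as a hit.

What motion carries the molecule across the saddle point? C8-C5 makes up 76% of the stretching of the two breaking bonds in the imaginary mode, and C7-O6 makes up 24% of the stretching of the two breaking bonds in the imaginary mode.

The last question is the look of the transition state. Bond orders are Wiberg bond orders in the IAO basis and charges are IAO charges, at B3LYP-D3(BJ)/def2-SVP. The two breaking bonds stand at C8-C5 with a bond order of 0.61 at the transition state and C7-O6 with a bond order of 0.17. The other two ring bonds stand at C8-C7 with a bond order of 1.21 and O6-C5 with a bond order of 1.48. At the transition state, C8-C5 is less advanced than C7-O6, and the step has a synchronicity of 0.61 at the transition state. C8-C5 has covered 36% of the way to its product bond order at the transition state, and C7-O6 has covered 81% of the way to its product bond order. The two breaking bonds have made 59% of their change in bond order on average. The blind forecast that the transition state would be central holds: the transition state is central.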